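Note to self, bonds first, in `C[C@:7]1(C2OCCO2)[CH:5]=[CH:3][C:6]1=O>>C/[C:7](C1OCCO1)=[CH:5]\[CH:3]=[C:6]=O`: C6-C7 is the bond that breaks, and it is a ring bond. The reactant is a four-membered ring. Its ring atoms, in order, are C7, C5, C3 and C6. C6 carries the carbonyl oxygen, and C7 carries the methyl group and a five-membered ring with two oxygens. Now read the drawing across. C3-C5 drops to a single bond. C5-C7 rises to a double bond. C6-C3 rises to a double bond, and C6 ends up doubly bonded to both C3 and its oxygen. As drawn, from left to right, this step is an electrocyclic ring opening of a cyclobutenone to a vinylketene.

The saddle point and the minima on both sides were optimised at B3LYP-D3(BJ)/def2-SVP. Every other level is a single point on those structures. Three things are open. How high is the barrier at each level? How far apart do the levels put it? And what does the reaction energy come to at each? The setting, unless another is named: electronic energy, B3LYP-D3(BJ)/def2-SVP, the gas phase; a barrier is measured from the reactant at its lowest located minimum.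

Shifts go ahead of the barriers themselves, each level set against the geometry's own. Start with the dispersion term. At B3LYP-D3(BJ)/def2-SVP, in electronic energy, the D3(BJ) dispersion term moves the barrier, counted from the reactant at its lowest located minimum, by 0.8 kcal/mol, which counts as about the same. For a change of basis set, in electronic energy in the gas phase, the change from B3LYP-D3(BJ)/def2-SVP to B3LYP/6-31G(d)//B3LYP-D3(BJ)/def2-SVP moves the barrier, counted from the reactant at its lowest located minimum, by 0.4 kcal/mol, which counts as about the same (this shift includes the effect of dropping the dispersion correction). The next level keeps the basis set and the dispersion term of the geometry's own level, and here in electronic energy in the gas phase, the change from B3LYP-D3(BJ)/def2-SVP to PBE0-D3(BJ)/def2-SVP//B3LYP-D3(BJ)/def2-SVP raises the barrier, counted from the reactant at its lowest located minimum, by 2.6 kcal/mol. The remaining level differs in both parts of its name, and here in electronic energy in the gas phase, the change from B3LYP-D3(BJ)/def2-SVP to M06-2X/6-311+G(d,p)//B3LYP-D3(BJ)/def2-SVP raises the barrier, counted from the reactant at its lowest located minimum, by 1.9 kcal/mol.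

Now the barriers, in the same order of levels, with the geometry's own level at the head. To break C6-C7 the reactant has to cross a 28.1 kcal/mol barrier at B3LYP-D3(BJ)/def2-SVP in the gas phase, in electronic energy, above the reactant at its lowest located minimum. The first single point gives a 28.9 kcal/mol barrier at B3LYP/def2-SVP//B3LYP-D3(BJ)/def2-SVP in the gas phase, in electronic energy, above the reactant at its lowest located minimum. Next in the series stands a 28.5 kcal/mol barrier at B3LYP/6-31G(d)//B3LYP-D3(BJ)/def2-SVP in the gas phase, in electronic energy, above the reactant at its lowest located minimum. Then comes a 30.7 kcal/mol barrier at PBE0-D3(BJ)/def2-SVP//B3LYP-D3(BJ)/def2-SVP in the gas phase, in electronic energy, above the reactant at its lowest located minimum. The series closes with a 30.0 kcal/mol barrier at M06-2X/6-311+G(d,p)//B3LYP-D3(BJ)/def2-SVP in the gas phase, in electronic energy, above the reactant at its lowest located minimum.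

Now the far end of the path, `C/[C:7](=[CH:5]\[CH:3]=[C:6]=O)C1OCCO1`. Its C7 still carries the methyl group and the ring with two oxygens, and C6 sits at the end of the chain with its oxygen. How does this product lie against the reactant at each level? Again the geometry's own level opens, with a -5.1 kcal/mol reaction energy at B3LYP-D3(BJ)/def2-SVP in the gas phase, in electronic energy, between the reactant and the product, each at its lowest located minimum. Next stands a -6.8 kcal/mol reaction energy at B3LYP/def2-SVP//B3LYP-D3(BJ)/def2-SVP in the gas phase, in electronic energy, between the reactant and the product, each at its lowest located minimum. The calculation then gives a -5.9 kcal/mol reaction energy at B3LYP/6-31G(d)//B3LYP-D3(BJ)/def2-SVP in the gas phase, in electronic energy, between the reactant and the product, each at its lowest located minimum. After that comes a -1.0 kcal/mol reaction energy at PBE0-D3(BJ)/def2-SVP//B3LYP-D3(BJ)/def2-SVP in the gas phase, in electronic energy, between the reactant and the product, each at its lowest located minimum. Closing the series is a -4.1 kcal/mol reaction energy at M06-2X/6-311+G(d,p)//B3LYP-D3(BJ)/def2-SVP in the gas phase, in electronic energy, between the reactant and the product, each at its lowest located minimum.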